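`CO/[CH:5]=[CH:2]/[CH:6]=[CH:7]/C.FC(F)(F)[CH:1]=[O:8]>>CO[C@@H:5]1[CH:2]=[CH:6][C@H:7](C)[O:8][C@H:1]1C(F)(F)F`

`C/[CH:7]=[CH:6]/[CH:2]=[CH:5]/Cl.FC(F)(F)[CH:1]=[O:8]>>C[C@@H:7]1[CH:6]=[CH:2][C@H:5](Cl)[C@@H:1](C(F)(F)F)[O:8]1`

Each of the two reactions drawn here, read from left to right, is a hetero-Diels-Alder reaction of a diene with a heterodienophile.

One group separates the two drawings: the methoxy member carries a methoxy group on C5, and the chloro member carries a chloro group on that same carbon. Everything else in the starting materials is shared. Each diene is an open chain of five carbons, with double bonds at C5-C2 and C6-C7, a single bond at C2-C6, and a methyl group on C7. The partner in both members is trifluoroacetaldehyde, whose carbonyl carbon C1 bears a trifluoromethyl group and a hydrogen, with O8 as the carbonyl oxygen.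

Two bonds form: C5-C1 and C7-O8. No bond breaks outright. C1-O8 drops to a single bond, C5-C2 drops to a single bond, C6-C7 drops to a single bond, and C2-C6 rises to a double bond. The changed group stands directly on C5, one of the atoms that gains a new bond.

Each product is a six-membered ring of five carbons and one oxygen. O8 is the ring oxygen, bonded to C1 and C7, and C2-C6 is the one double bond left in the ring.

No lower barrier is named where the two lie within 1.0 kcal/mol; electronic energy and the level B3LYP-D3(BJ)/def2-SVP hold for every barrier here; a barrier means, for both members, the height above the separated molecules; the energies in both media rest on the geometries optimised in the gas phase.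

In the gas phase the barrier is 13.1 kcal/mol for the methoxy member and 10.9 kcal/mol for the chloro member; the gap is 2.2 kcal/mol, and the lower barrier is the chloro member's.

In a conductor-like polarizable continuum model of toluene, the methoxy member has a barrier of 13.1 kcal/mol and the chloro member one of 11.2 kcal/mol, a gap of 1.9 kcal/mol with the chloro member as the lower.

The change from the gas phase to the conductor-like model of toluene moves the methoxy member's barrier by 0.0 kcal/mol and the chloro member's by +0.3 kcal/mol; the chloro member's barrier less the methoxy member's makes a gap of -2.2 kcal/mol before the change and of -1.9 kcal/mol after, a move of 0.3 kcal/mol.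

Over 507 counted pairs, made of 515 reactions of this class, the median size of a barrier's move is 0.5 kcal/mol, that of a gap's move 0.3 kcal/mol; 0.7 kcal/mol or less holds for eight of ten gaps; of the 355 pairs whose gap is called in the gas phase, the order is kept in the conductor-like model of toluene by 337, turned round by none and too close to call for 18; this pair is among those counted.

If a further pair of this class is in question, the gap in the gas phase carries over to the conductor-like model of toluene as it is, within 0.7 kcal/mol in eight cases of ten; a single barrier moves further, though by less than twice as much: 0.5 kcal/mol in the median against 0.3 kcal/mol; these numbers leave aside how near the continuum model comes to the truth.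

Worked on this pair: a move of 0.3 kcal/mol, within the 0.7 kcal/mol that eight of ten keep; the chloro member has the lower barrier in the gas phase and in the conductor-like model of toluene alike: the order holds.

How often such an estimate holds was counted on some computed cases of the class; for further cases it may hold less often.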